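Which groups sit on the reacting atoms of `C[C@H:6]([CH:2]=[CH2:8])[O:1][C:7]#[N:9]>>C/[CH:6]=[CH:2]/[CH2:8][N:9]=[C:7]=[O:1]`? In the reactant `[CH2:8]=[CH:2][C@@H:6](C)[O:1][C:7]#[N:9]`, C6 is a stereocentre and bears a methyl group, one hydrogen, the oxygen O1 and the vinyl carbon C2. C2 carries one hydrogen and is doubly bonded to the terminal methylene carbon C8, which has no substituent. O1 links C6 to C7, and C7 ends in a triple bond to N9, so the oxygen carries the cyano group. The methyl group on C6 is the one substituent on the three-carbon chain C6, C2 and C8.

The step drawn here, read from left to right, is a [3,3]-sigmatropic rearrangement of an allylic cyanate or thiocyanate to an isocyanate or isothiocyanate.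

Which bonds change between these atoms? N9-C8 forms, a new carbon-nitrogen bond at the methylene end of the chain. O1-C6 breaks, and with it the oxygen's link to the carbon that bears the methyl group. Within the chain, C2-C8 drops to a single bond and C6-C2 rises to a double bond. Within the cyano group and its oxygen, N9-C7 drops to a double bond and C7-O1 rises to a double bond.

What do the reacting atoms form at the saddle point? They form a ring of six atoms there: O1, C6, C2, C8, N9 and C7.

What is new in the product `C/[CH:6]=[CH:2]/[CH2:8][N:9]=[C:7]=[O:1]`? C8 now bears the isocyanate group through N9, and C7 is doubly bonded to both N9 and O1. C6 now bears the methyl group, one hydrogen and a double bond to C2, drawn trans, and the stereocentre of the reactant is gone.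

Counted from the reactant at its lowest located minimum: electronic energies, gas phase, geometries from B3LYP-D3(BJ)/def2-SVP throughout.

This step's barrier reads 14.7 kcal/mol at B3LYP/def2-SVP and 13.1 kcal/mol at B3LYP-D3(BJ)/def2-SVP, a move by -1.6 kcal/mol. The class's own record, 165 steps computed alike: a median move of -1.8 kcal/mol, eight of ten from -2.7 kcal/mol to -0.8 kcal/mol: this step lies inside that span. What to allow for on a next step of this class computed alike: 1.0 kcal/mol around the barrier at B3LYP/def2-SVP with the class's median added, as in eight of ten or more of these steps. For this step too the sum came within the allowance: 12.9 kcal/mol, 0.2 kcal/mol from its barrier at B3LYP-D3(BJ)/def2-SVP; with nothing added the two barriers lie 1.6 kcal/mol apart; this step is itself among the 165 steps counted.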